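`Fc1ccc([C+]([CH:6]=[CH2:4])[CH:7]=[CH2:5])cc1>>Fc1ccc(C2=[CH:7][CH2:5][CH2:4][CH+:6]2)cc1` is the 4-fluorophenyl member, and `c1coc([C+]([CH:6]=[CH2:4])[CH:7]=[CH2:5])c1>>c1coc(C2=[CH:7][CH2:5][CH2:4][CH+:6]2)c1` is the 2-furyl member. Each of the two reactions drawn here, read from left to right, is a 4 pi electrocyclic ring closure of a pentadienyl cation.

Both members share one open chain: an unlabelled carbon carries the formal positive charge and bears two vinyl arms, one made of C6 and C4, the other of C7 and C5, with C4 and C5 as the methylene ends. In both reactions C4-C5 forms between these ends, and no bond breaks. C4-C6 drops to a single bond. C7-C5 drops to a single bond. As drawn, the remaining double bond joins C7 to the unlabelled carbon, and the formal positive charge stands on C6. The one group that is changed is the third substituent on the unlabelled carbon. In the 4-fluorophenyl member it is a six-membered carbon ring with fluorine para to the point of attachment. In the 2-furyl member it is a five-membered ring of four carbons and one oxygen, attached through a carbon next to that oxygen. This group stands on the atom bonded to C6 and C7, and on neither atom of the new bond. Each product is a cation with one five-membered all-carbon ring that carries the group. The ring runs from the unlabelled carbon through C6, C4, C5 and C7 back to it.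

One set of geometries, from B3LYP-D3(BJ)/def2-SVP, serves both levels; no lower barrier is named where the two lie within 1.0 kcal/mol; the kind of energy and the medium stay the same throughout: electronic energy, in the gas phase; the zero of both barriers is the reactant at its lowest located minimum. The 4-fluorophenyl member's barrier stands at 14.9 kcal/mol and the 2-furyl member's at 19.4 kcal/mol at B3LYP-D3(BJ)/def2-SVP: the two lie 4.5 kcal/mol apart, and the 4-fluorophenyl member has the lower barrier. The 4-fluorophenyl member comes to a barrier of 12.4 kcal/mol at ωB97M-V/def2-TZVP, the 2-furyl member to one of 17.2 kcal/mol; the 4-fluorophenyl member's is the lower by 4.8 kcal/mol. Between B3LYP-D3(BJ)/def2-SVP and ωB97M-V/def2-TZVP the two barriers move by -2.5 kcal/mol (the 4-fluorophenyl member) and -2.2 kcal/mol (the 2-furyl member); taken as the 2-furyl member's barrier less the 4-fluorophenyl member's, the gap is +4.5 kcal/mol at B3LYP-D3(BJ)/def2-SVP and +4.8 kcal/mol at ωB97M-V/def2-TZVP, a move of 0.3 kcal/mol. Across 72 counted pairs of 38 reactions in this class, the same change of level moves a barrier by 2.4 kcal/mol in the median and a pair's gap by 0.9 kcal/mol, sizes without sign; eight of ten gaps move by 1.6 kcal/mol or less; 61 of the pairs have a gap that is called at B3LYP-D3(BJ)/def2-SVP: at ωB97M-V/def2-TZVP the order is kept in 56 of these, turned round in none and too close to call in 5; this pair is among those counted. With a further pair of the class in view, take the gap at B3LYP-D3(BJ)/def2-SVP as the estimate of the gap at ωB97M-V/def2-TZVP, usually to within 1.6 kcal/mol; against a gap's 0.9 kcal/mol, a barrier's own median move is 2.4 kcal/mol: twice as much or more; these numbers leave aside how near either level comes to the truth. This pair's own move of the gap, 0.3 kcal/mol, lies within the 1.6 kcal/mol that covers eight cases of ten; the pair's order holds: the 4-fluorophenyl member has the lower barrier at B3LYP-D3(BJ)/def2-SVP and at ωB97M-V/def2-TZVP.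

How often such an estimate holds was counted on some computed cases of the class; for further cases it may hold less often.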